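Let us begin at the reactant end of the path, with the two molecules as you see them drawn: `CC(=O)[C:4]#[N+:8][O-:7].CC(=O)OC[C:6]#[C:3]C>>CC(=O)OC[c:6]1[o:7][n:8][c:4](C(C)=O)[c:3]1C`. The step drawn here, read from left to right, is a 1,3-dipolar cycloaddition of a nitrile oxide to an alkyne. Look at the left-hand molecule. C4 carries an acetyl group and is joined to N8 by a triple bond. N8 bears the positive formal charge, and O7, bonded to N8, bears the negative one. You therefore have a chain of three atoms, C4, N8 and O7, with a reactive end at either side. Now turn to the right-hand molecule. C3 and C6 share a triple bond. A methyl group stands on C3, and C6 carries a methylene group whose oxygen belongs to the ester group.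

Compare the two sides of the arrow, and you can name the bonds that must form: C4-C3 and O7-C6. The product as drawn holds a ring of five atoms. Walk round it: O7, N8, C4, C3, C6, and back to O7. On that ring you find the methyl group at C3, the acetyl group at C4 and the methylene group with its ester at C6.

All of that you can read from the drawing. For what comes next you need the calculation, and two conventions apply to it: barriers are counted from the complex of the two partners; unless something else is named they are given in electronic energy, in the gas phase, at B3LYP-D3(BJ)/def2-SVP. Also, bond orders are Wiberg bond orders in the IAO basis.

Keep your eye on two pairs of atoms, C4 with C3 and O7 with C6. In the calculation, at 2% of the stretch of the path in which the bonds change the electronic energy at B3LYP-D3(BJ)/def2-SVP in the gas phase is 12.0 kcal/mol above the complex of the two partners, with C4-C3 at 2.53 Å (bond order 0.08), O7-C6 at 2.58 Å (0.06).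

Where does the transition state lie? The transition state lies at 21% of the stretch of the path in which the bonds change. How would you grade that position? Judged by how far the bond changes have come at the transition state, 18% on average (under 40% early, over 60% late), the transition state is early; the per cent of the stretch says where it lies on the way, which is another measure.

How high is this saddle point? It stands at a 15.3 kcal/mol barrier above the complex of the two partners, in electronic energy at B3LYP-D3(BJ)/def2-SVP in the gas phase. Beside it stands a 17.4 kcal/mol barrier above the complex of the two partners, in electronic energy at ωB97M-V/def2-TZVP//B3LYP-D3(BJ)/def2-SVP in the gas phase. The path runs in one stage.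

Now move on along the path and look again at C4-C3 and O7-C6. At 25% of the stretch of the path in which the bonds change the electronic energy at B3LYP-D3(BJ)/def2-SVP in the gas phase is 15.1 kcal/mol above the complex of the two partners, with C4-C3 at 2.21 Å (bond order 0.31), O7-C6 at 2.37 Å (0.19). The path goes on beyond the point at 25% of that stretch: the energy there is still 91.7 kcal/mol above the minimum at the product end of the path. For the whole step, the calculation arrives at a reaction energy of -76.6 kcal/mol between the minima at the two ends of the path, in electronic energy at B3LYP-D3(BJ)/def2-SVP in the gas phase.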